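Two new bonds have to be made, and I read them off the drawn reaction, `C[C:1](=[CH2:4])[C:6](F)=[CH2:3].COCC[CH:7]=[O:5]>>COCC[C@H:7]1[CH2:3][C:6](F)=[C:1](C)[CH2:4][O:5]1`. C3-C7 forms. C4-O5 forms. C7-O5 drops to a single bond. C1-C4 drops to a single bond. C3-C6 drops to a single bond. C6-C1 rises to a double bond. Going round the product, O5, C7, C3, C6, C1 and C4 make a ring of six atoms, with fluorine on C6, a methyl group on C1 and the methoxyethyl chain on C7.

As drawn, from left to right, this step is a hetero-Diels-Alder reaction of a diene with a heterodienophile.

At the saddle point the reacting atoms form a ring of six atoms, and the shape is endo. This one saddle point is my whole subject. How high is it? Which number do I quote for it? What happens to that number when I change the kind of energy? What happens when I change the method?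

I start with the bare number. What follows is electronic energy at ωB97M-V/def2-TZVP on geometries from B3LYP-D3(BJ)/def2-SVP in the gas phase, with each barrier counted from the separated molecules, wherever nothing else is named. The saddle point stands at a 26.7 kcal/mol barrier in electronic energy above the separated molecules at ωB97M-V/def2-TZVP//B3LYP-D3(BJ)/def2-SVP in the gas phase.

Now I go through the kinds of energy, one at a time. Zero-point energy is my next stop, and I write down a 28.5 kcal/mol barrier in electronic energy with zero-point energy above the separated molecules at ωB97M-V/def2-TZVP//B3LYP-D3(BJ)/def2-SVP in the gas phase. I note the shift beside it. At B3LYP-D3(BJ)/def2-SVP in the gas phase, electronic energy with zero-point energy in place of electronic energy raises the barrier, counted from the separated molecules, by 1.8 kcal/mol.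

The enthalpy of activation is the difference in enthalpy between the saddle point and the separated molecules. For enthalpy I write down a 27.9 kcal/mol barrier in enthalpy above the separated molecules at ωB97M-V/def2-TZVP//B3LYP-D3(BJ)/def2-SVP in the gas phase. Again I note the shift. At B3LYP-D3(BJ)/def2-SVP in the gas phase, enthalpy in place of electronic energy raises the barrier, counted from the separated molecules, by 1.2 kcal/mol.

Free energy comes next, and I take a 41.1 kcal/mol barrier in free energy (harmonic, 1 atm) above the separated molecules at ωB97M-V/def2-TZVP//B3LYP-D3(BJ)/def2-SVP in the gas phase. Its shift goes in my notes as well. At B3LYP-D3(BJ)/def2-SVP in the gas phase, free energy (harmonic, 1 atm) in place of electronic energy raises the barrier, counted from the separated molecules, by 14.4 kcal/mol.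

I change the treatment of the low modes and arrive at a 42.1 kcal/mol barrier in free energy (low modes after Grimme, 1 atm) above the separated molecules at ωB97M-V/def2-TZVP//B3LYP-D3(BJ)/def2-SVP in the gas phase. I keep its shift alongside. At B3LYP-D3(BJ)/def2-SVP in the gas phase, free energy (low modes after Grimme, 1 atm) in place of electronic energy raises the barrier, counted from the separated molecules, by 15.4 kcal/mol.

The standard state is my last switch among the kinds of energy. With harmonic modes I now have a 39.2 kcal/mol barrier in free energy (harmonic, 1 M) above the separated molecules at ωB97M-V/def2-TZVP//B3LYP-D3(BJ)/def2-SVP in the gas phase. At B3LYP-D3(BJ)/def2-SVP in the gas phase, free energy (harmonic, 1 M) in place of electronic energy raises the barrier, counted from the separated molecules, by 12.5 kcal/mol. With the low modes after Grimme I now have a 40.2 kcal/mol barrier in free energy (low modes after Grimme, 1 M) above the separated molecules at ωB97M-V/def2-TZVP//B3LYP-D3(BJ)/def2-SVP in the gas phase. At B3LYP-D3(BJ)/def2-SVP in the gas phase, free energy (low modes after Grimme, 1 M) in place of electronic energy raises the barrier, counted from the separated molecules, by 13.5 kcal/mol.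

Now I turn to the method. Keeping the structures of the saddle point and of the minima on both sides as B3LYP-D3(BJ)/def2-SVP gave them, the barrier in electronic energy above the separated molecules in the gas phase is 21.1 kcal/mol at B3LYP-D3(BJ)/def2-SVP, 27.8 kcal/mol at B3LYP/6-31G(d), 21.8 kcal/mol at PBE0-D3(BJ)/def2-TZVP and 26.7 kcal/mol at ωB97M-V/def2-TZVP. I measure two of these against the method that made the geometry. Going from B3LYP-D3(BJ)/def2-SVP to B3LYP/6-31G(d)//B3LYP-D3(BJ)/def2-SVP, in electronic energy in the gas phase, raises the barrier, counted from the separated molecules, by 6.7 kcal/mol. Going from B3LYP-D3(BJ)/def2-SVP to PBE0-D3(BJ)/def2-TZVP//B3LYP-D3(BJ)/def2-SVP, in electronic energy in the gas phase, moves the barrier, counted from the separated molecules, by 0.7 kcal/mol: the two values count as about the same.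

Where does the step lead? The ring closes with a -25.4 kcal/mol reaction energy in electronic energy between the minima at the two ends of the path at ωB97M-V/def2-TZVP//B3LYP-D3(BJ)/def2-SVP in the gas phase. The path also shows a -24.4 kcal/mol reaction energy in electronic energy between the minima at the two ends of the path at B3LYP-D3(BJ)/def2-SVP in the gas phase.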